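Which bonds change in the step `COC[N+:1]([B-:5](C)(C)[CH2:8][CH:4]=[CH2:7])=[CH2:9]>>COC[N:1]([B:5](C)C)[CH2:9][CH2:7][CH:4]=[CH2:8]`, and what barrier does the calculation give it?

In the reactant `[CH2:7]=[CH:4][CH2:8][B-:5](C)(C)[N+:1](=[CH2:9])COC`, B5 bears a formal negative charge and carries two methyl groups, while N1 bears a formal positive charge and carries a methoxymethyl group. B5 and N1 are bonded to each other. The allyl group sits on B5 through its methylene carbon C8, and its other end is the terminal methylene carbon C7, double-bonded to C4. C9 is a methylene end, double-bonded to N1.

The step drawn here, read from left to right, is a transfer of the allyl group from boron to the imine carbon within the adduct of an allylborane with an imine, over a ring of six, giving an aminoborane.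

The new bond C7-C9 forms, joining the terminal carbon of the allyl group to the imine carbon, and C8-B5 breaks. C7-C4 drops to a single bond, N1-C9 drops to a single bond, and C4-C8 rises to a double bond. The product `[CH2:8]=[CH:4][CH2:7][CH2:9][N:1](COC)[B:5](C)C` shows B5 and N1 as neutral atoms. Its N1 carries a chain of four carbons, running through C9, C7 and C4 to C8, and C8 is the terminal methylene carbon of that chain.

Barriers are told in electronic energy, at B3LYP-D3(BJ)/def2-SVP; each barrier stands above the reactant at its lowest located minimum; the structures are the gas-phase ones throughout, and a solvent model is laid on them in single-point calculations. The path computed for this step runs through the boat saddle point.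

For this step a barrier of 7.5 kcal/mol in the gas phase stands beside one of 8.7 kcal/mol in a conductor-like polarizable continuum model of toluene, a shift of +1.2 kcal/mol with the change of medium.

Looking at all 81 counted steps of this class, the shift of the barrier has +1.2 kcal/mol as its median and +0.5 kcal/mol to +1.8 kcal/mol as the span of eight in ten; this step belongs to those counted and lies within that span.

If a further step of this class is in question, the estimate of the barrier in the conductor-like model of toluene is the value in the gas phase plus 1.2 kcal/mol; the margin that goes with the estimate is 0.7 kcal/mol (so far does the span reach from its median); the margin takes up the spread of the shift: how near a continuum model comes to a real solvent is another matter; the margin of this class is larger than half of its median shift (0.7 kcal/mol against 1.2 kcal/mol): in eight of ten counted steps the barrier shifts the same way, by +0.5 kcal/mol at one end and +1.8 kcal/mol at the other.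

For the step at hand, 7.5 kcal/mol plus 1.2 kcal/mol gives 8.7 kcal/mol, the very value computed in the conductor-like model of toluene, to the tenth; with nothing added the gap would be 1.2 kcal/mol.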